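`C1CC1/[CH:9]=[CH:8]/[CH:4]=[CH2:7].N#C/[CH:2]=[CH:1]\C#N`

Start with the ring of reacting atoms at the saddle point: C7, C4, C8, C9, C1 and C2, six atoms, in the exo arrangement. Where do they come from? Four belong to the diene `[CH2:7]=[CH:4]/[CH:8]=[CH:9]/C1CC1`, whose C9 end carries a cyclopropyl group and whose C7 end is a plain methylene. The other two belong to `N#C/[CH:2]=[CH:1]\C#N`, where C1 and C2 each bear a cyano group.

What has to happen on the way to `N#C[C@@H:1]1[C@H:2](C#N)[CH2:7][CH:4]=[CH:8][C@H:9]1C1CC1`? Read it off the drawings. C7-C2 forms and C9-C1 forms. C7-C4 drops to a single bond, C8-C9 drops to a single bond, and C2-C1 drops to a single bond. C4-C8 rises to a double bond. The cyclopropyl group and both cyano groups stay as drawn.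

Now you want a height for this step, and a height needs a convention. Here it is: barriers are counted from the separated molecules; unless something else is named they are given in electronic energy, in the gas phase, at B3LYP-D3(BJ)/def2-SVP. The saddle point and the minima on both sides were optimised there, and every other level is a single point on those geometries. How high is the barrier at the geometry's own level? The answer is a barrier in electronic energy above the separated molecules at B3LYP-D3(BJ)/def2-SVP in the gas phase that comes to 10.0 kcal/mol.

What do the other levels say of this same saddle point? Take them one name after another. You get a barrier in electronic energy above the separated molecules at B3LYP/6-31G(d)//B3LYP-D3(BJ)/def2-SVP in the gas phase that comes to 20.1 kcal/mol. Next stands a barrier in electronic energy above the separated molecules at PBE0-D3(BJ)/def2-SVP//B3LYP-D3(BJ)/def2-SVP in the gas phase that comes to 7.8 kcal/mol. Then comes a barrier in electronic energy above the separated molecules at M06-2X/6-311+G(d,p)//B3LYP-D3(BJ)/def2-SVP in the gas phase that comes to 13.0 kcal/mol. The list closes with a barrier in electronic energy above the separated molecules at ωB97X-D/def2-SVP//B3LYP-D3(BJ)/def2-SVP in the gas phase that comes to 13.6 kcal/mol.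

How does each of these stand against the geometry's own level? Keep the same order. Set against B3LYP-D3(BJ)/def2-SVP, B3LYP/6-31G(d)//B3LYP-D3(BJ)/def2-SVP raises the barrier, counted from the separated molecules, by 10.1 kcal/mol, both in electronic energy in the gas phase. Set against B3LYP-D3(BJ)/def2-SVP, PBE0-D3(BJ)/def2-SVP//B3LYP-D3(BJ)/def2-SVP lowers the barrier, counted from the separated molecules, by 2.2 kcal/mol, both in electronic energy in the gas phase. Set against B3LYP-D3(BJ)/def2-SVP, M06-2X/6-311+G(d,p)//B3LYP-D3(BJ)/def2-SVP raises the barrier, counted from the separated molecules, by 3.0 kcal/mol, both in electronic energy in the gas phase. Set against B3LYP-D3(BJ)/def2-SVP, ωB97X-D/def2-SVP//B3LYP-D3(BJ)/def2-SVP raises the barrier, counted from the separated molecules, by 3.6 kcal/mol, both in electronic energy in the gas phase.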